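Which groups sit on the atoms that react? Take the trimethylsilyl member as drawn: `O=c1o[cH:2][cH:6][cH:9][c:7]1F.C[Si](C)(C)[C:8]#[CH:3]>>C[Si](C)(C)[C:8]1=[CH:3][C@:7]2(F)C(=O)O[C@H:2]1[CH:6]=[CH:9]2`. On the pyrone `O=c1o[cH:2][cH:6][cH:9][c:7]1F`, C7 bears the fluorine and is bonded to the carbonyl carbon of the lactone, while C2 bears a hydrogen and is bonded to the ring oxygen. On the alkyne, C3 bears a hydrogen and C8 bears the group that varies. The pyrone is a six-membered ring as drawn. Two bonds form, C7-C3 and C2-C8, and the alkyne becomes a two-carbon bridge across that ring, giving a bicyclic lactone. In the same step C9-C6 rises to a double bond, while C7-C9 and C6-C2 drop to a single bond. C3-C8 is drawn triple in the alkyne and double in the product.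

What differs between the members? The pyrone stays the same in all four, and only the alkyne changes: `[CH:3]#[C:8][Si](C)(C)C` with the trimethylsilyl group, `[CH:3]#[C:8]c1ccco1` with the 2-furyl group, `[CH:3]#[C:8]C1CC1` with the cyclopropyl group and `[CH:3]#[C:8]c1ccccn1` with the 2-pyridyl group. In each of them the group stands directly on C8, the alkyne carbon that becomes bonded to C2. As drawn, the groups fall into three kinds. The trimethylsilyl group joins C8 through silicon. The 2-furyl and 2-pyridyl groups join it through a carbon of an unsaturated ring, with oxygen in the one ring and nitrogen in the other, each right beside the joining carbon. The cyclopropyl group joins it through a carbon of a saturated three-membered ring.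

What should these differences do to the climb? The forecaster reasoned that the alkyne would have to supply electron density to an electron-poor pyrone. It argued that a group conjugated with the triple bond should lower the barrier, and that a group unable to conjugate should raise it. The forecaster expected that the 2-furyl group would give the lowest barrier, with its flat electron-rich ring feeding the triple bond. The forecaster judged that the 2-pyridyl group would sit just above it, since its ring nitrogen should weaken the donor role. The cyclopropyl group was thought to donate only weakly through its bent bonds, so it should come third. The forecaster reasoned that the trimethylsilyl group would come highest, with no conjugation to offer and its size pressing on the ring oxygen and hydrogen around C2.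

A sceptic next asks what an energy here refers to: unless something else is named, an energy here is an electronic energy at ωB97M-V/def2-TZVP on geometries from B3LYP-D3(BJ)/def2-SVP in the gas phase, and a barrier is counted from the separated molecules. How high is each barrier, then? The blind forecast that the barriers would rise in the order the 2-furyl member, the 2-pyridyl member, the cyclopropyl member and the trimethylsilyl member does not hold: in rising order of the barrier in electronic energy above the separated molecules at ωB97M-V/def2-TZVP//B3LYP-D3(BJ)/def2-SVP in the gas phase: the 2-pyridyl member, 18.3 kcal/mol; the trimethylsilyl member, 19.5 kcal/mol, and the 2-furyl member, 19.6 kcal/mol, about the same; the cyclopropyl member, 21.3 kcal/mol. All of this sits inside a range of 3.0 kcal/mol between the lowest and the highest value of the barrier in electronic energy above the separated molecules at ωB97M-V/def2-TZVP//B3LYP-D3(BJ)/def2-SVP in the gas phase in the series.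

What else changes from member to member? Any word on the transition state needs its terms fixed: the charges are IAO charges and the bond orders are of Wiberg's kind, in the IAO basis, at B3LYP-D3(BJ)/def2-SVP. How far has the reaction come at that point? The transition state is early in all four members. Take the new bond on the fluorine-bearing carbon. In rising order of the length of C7-C3 at the transition state: the trimethylsilyl member, 2.15 Å, and the cyclopropyl member, 2.17 Å, and the 2-furyl member, 2.18 Å, about the same; the 2-pyridyl member, 2.24 Å. Now the new bond on the carbon beside the ring oxygen. In rising order of the length of C2-C8 at the transition state: the 2-pyridyl member, 2.20 Å; the cyclopropyl member, 2.24 Å, and the trimethylsilyl member, 2.25 Å, and the 2-furyl member, 2.26 Å, about the same. How do the two new bonds stand in the two members with an unsaturated ring on C8? At the transition state of the 2-pyridyl member, C2-C8 and C7-C3 are about equally far along, and C7-C3 and C2-C8 are about equally far along at the transition state of the 2-furyl member.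

Is the charge on the alkyne any different? C8 is bonded to silicon in one member and to carbon in the other three. In rising order of the charge on C8 at the transition state: the trimethylsilyl member, -0.32 e; the 2-furyl member, -0.06 e, and the 2-pyridyl member, -0.05 e, about the same; the cyclopropyl member, -0.02 e. The terminal carbon C3 is the next atom to check. The calculation has -0.19 e on C3 at the transition state of the trimethylsilyl member and -0.21 e on C3 at the transition state of the 2-furyl member. Beside these stand -0.23 e on C3 at the transition state of the cyclopropyl member and -0.20 e on C3 at the transition state of the 2-pyridyl member. And the two reacting carbons of the pyrone? The optimised structures carry 0.24 e on C7 at the transition state of the trimethylsilyl member and 0.09 e on C2. For the other group on the saturated side, they carry 0.25 e on C7 at the transition state of the cyclopropyl member and 0.08 e on C2.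

Now the two sides of each reaction, reactants and product. In rising order of the reaction energy in electronic energy between the separate, relaxed molecules of the two sides at ωB97M-V/def2-TZVP//B3LYP-D3(BJ)/def2-SVP in the gas phase: the 2-pyridyl member, -44.4 kcal/mol; the 2-furyl member, -43.2 kcal/mol; the cyclopropyl member, -40.7 kcal/mol; the trimethylsilyl member, -34.5 kcal/mol. Does the reaction energy go along with the barrier here? Among the four members, in four of the five pairs that differ in both, the lower barrier in electronic energy above the separated molecules at ωB97M-V/def2-TZVP//B3LYP-D3(BJ)/def2-SVP in the gas phase goes with the lower reaction energy between the separate, relaxed molecules of the two sides, in the other one with the higher.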